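How far have the two new bonds come by the time this pair reaches its transition state? Let us put the reaction on the board: `c1ccc([N-:5][N+:9]#[CH:3])cc1.c1csc([CH:8]=[O:1])c1>>c1ccc([N:5]2[N:9]=[CH:3][O:1][C@H:8]2c2cccs2)cc1`. As drawn, from left to right, this step is a 1,3-dipolar cycloaddition of a nitrile imine to a carbonyl group. Partner A is `[CH:3]#[N+:9][N-:5]c1ccccc1`, which bears C3, N5 and N9, and partner B is `[O:1]=[CH:8]c1cccs1`, which bears O1 and C8.

We begin by reading the labels. In partner A, N5 carries the phenyl ring and is joined to N9, and N9 is joined to C3, which carries a hydrogen. In partner B, C8 carries the thiophene ring and a hydrogen, and it is double-bonded to O1. Two bonds have to form, C3-O1 and N5-C8, and in the product they close a ring of five atoms: C3, N9, N5, C8 and O1. In that drawing, C3-N9 is a double bond and O1-C8 is a single bond. N5 keeps its phenyl ring, and C8 keeps its thiophene ring.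

That leaves us several open questions. Does the path stop at an intermediate? What happens to the bonds already present? Which way do the frontier orbitals point us? What does it cost each partner to get into shape?

Let us take the geometry next. The optimised transition state has 1.95 Å for C3-O1 and 2.41 Å for N5-C8 at the transition state. For comparison, the product has C3-O1 measuring 1.36 Å at the product end of the path and N5-C8 measuring 1.46 Å. To judge progress we turn to bonding, and charges are IAO charges and bond orders are Wiberg bond orders in the IAO basis, at B3LYP-D3(BJ)/def2-SVP. C3-O1 stands at 31% of its change in bond order at the transition state, and N5-C8 stands at 20% of its change in bond order. On average the two forming bonds stand at 25% of their change in bond order, and the transition state is early.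

Now the intermediate. The path runs in one stage, with a synchronicity of 0.80 at the transition state.

What about the bonds already present? In the calculation we find C3-N9 with a bond order of 2.16 at the transition state, O1-C8 with a bond order of 1.51 and N9-N5 with a bond order of 1.32.

We can turn to the orbitals now. Pairing each HOMO with the other partner's LUMO, the gap from the HOMO of partner A to the LUMO of partner B at B3LYP-D3(BJ)/def2-SVP, 3.8 eV, is smaller than the gap from the HOMO of partner B to the LUMO of partner A at B3LYP-D3(BJ)/def2-SVP, 5.6 eV. Looking at the charges, C3 goes from a charge of -0.17 e on C3 at the reactant end of the path to a charge of 0.01 e on C3 at the transition state. On the other partner, C8 goes from a charge of 0.24 e on C8 at the reactant end of the path to a charge of 0.17 e on C8 at the transition state.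

That brings us to energies, and barriers are counted from the complex of the two partners; unless something else is named they are given in free energy (harmonic, 1 atm), in the gas phase, at ωB97M-V/def2-TZVP//B3LYP-D3(BJ)/def2-SVP. For the cost of reaching the right shape, the electronic distortion energy of partner B at B3LYP-D3(BJ)/def2-SVP in the gas phase, 3.7 kcal/mol, is smaller than that of partner A, 16.1 kcal/mol. Set against this, the calculation has an electronic interaction energy of -17.8 kcal/mol between the two distorted partners at the transition state at B3LYP-D3(BJ)/def2-SVP in the gas phase. The 16.1 kcal/mol of electronic energy to distort partner A, the 3.7 kcal/mol of electronic energy to distort partner B and the electronic interaction energy of -17.8 kcal/mol between them add up to the barrier of 2.0 kcal/mol in electronic energy above the separated molecules at B3LYP-D3(BJ)/def2-SVP in the gas phase.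

How high is the step itself? We arrive at a 14.3 kcal/mol barrier in free energy (harmonic, 1 atm) above the complex of the two partners at ωB97M-V/def2-TZVP//B3LYP-D3(BJ)/def2-SVP in the gas phase. And where does it end? The step closes with a reaction energy of -40.8 kcal/mol in free energy (harmonic, 1 atm) between the minima at the two ends of the path at ωB97M-V/def2-TZVP//B3LYP-D3(BJ)/def2-SVP in the gas phase.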